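What happens at the atoms of this step, and what margin do I keep on its barrier?

Start with the groups at the reacting atoms in `CCC[CH:5]=[O+:2][BH3-:4]>>CCC[CH2:5][O:2][BH2:4]`. The step drawn here, read from left to right, is a hydride shift from boron to carbon in the Lewis adduct of a borane and a carbonyl compound. On the left, C5 is the carbonyl carbon of butanal: it bears one hydrogen and a propyl chain, and it is double-bonded to O2. O2 carries a formal plus charge and is bonded to B4, which carries a formal minus charge and three hydrogens, H4 among them. H4 passes from B4 to C5: the B4-H4 bond breaks and the H4-C5 bond forms. In the same step, C5-O2 drops to a single bond. On the right, C5 bears two hydrogens, the propyl chain and O2, B4 bears two hydrogens, and the drawing shows no formal charges.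

One level serves throughout, B3LYP-D3(BJ)/def2-SVP, and the energies are electronic; no structure was relaxed in a solvent model: each such model acts on the gas-phase geometries as they are; every barrier is taken from the reactant at its lowest located minimum. For this step the calculation gives a barrier of 19.0 kcal/mol in a conductor-like polarizable continuum model of acetonitrile and of 19.4 kcal/mol in the SMD (solvation model based on density) continuum model of acetonitrile; that makes a shift of +0.4 kcal/mol. With 257 steps of this class counted, the median of the shifts is +0.6 kcal/mol, and +0.3 kcal/mol to +0.8 kcal/mol is the span of eight in ten; this step belongs to those counted and lies within that span. As for a further step of this class, the barrier in the conductor-like model of acetonitrile plus 0.6 kcal/mol serves as the estimate of the one in the SMD model of acetonitrile; that estimate has a margin of 0.3 kcal/mol, the farthest that the span runs from its median; the margin speaks of the shift alone and leaves open whether either model is right. With this step's own numbers the rule reads 19.0 kcal/mol plus 0.6 kcal/mol, or 19.6 kcal/mol; the calculation in the SMD model of acetonitrile gives 19.4 kcal/mol, so that 0.2 kcal/mol lies between the two, inside the margin; the barrier in the conductor-like model of acetonitrile, left as it is, lies 0.4 kcal/mol from the value computed in the SMD model of acetonitrile.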